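`CC(C)[N+:9](O)([O-:2])[CH3:8]`

How high must a methyl group climb to shift from nitrogen to the neighbouring oxygen, and what does the other carbon group on that nitrogen do to the height?

All five members share one skeleton. N9 carries four things: a hydroxyl group, the negatively charged oxygen O2, the methyl carbon C8, and one group that varies. N9 is drawn with a positive formal charge, O2 with a negative one. In the product both formal charges are gone. The bond C8-N9 breaks and the bond C8-O2 forms, with O2 bonded to N9 on both sides. The isopropyl member shows it in full: `CC(C)[N+:9](O)([O-:2])[CH3:8]>>CC(C)[N:9](O)[O:2][CH3:8]`.

What differs sits directly on N9, one bond from the carbon that shifts. Read off the drawings, the members fall into two groups. Three attach a saturated carbon to N9: the methyl member `C[N+](C)([O-])O`, the isopropyl member `CC(C)[N+](C)([O-])O` and the tert-butyl member `CC(C)(C)[N+](C)([O-])O`, which differ in how many methyl branches that carbon bears. Two attach a carbon that is part of a double bond: the vinyl member `C=C[N+](C)([O-])O`, with a carbon-carbon double bond, and the carbamimidoyl member `[H]/N=C(/N)[N+](C)([O-])O`, whose carbon is doubly bonded to one nitrogen and singly bonded to an amino group.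

Now the heights, and a word on conventions beforehand: the level is B3LYP-D3/TZVP in the gas phase and the energies are given in electronic energy, unless something else is named; a barrier is counted from the reactant as the data set optimised it on its own. The energies are the RGD1 data set's own, at B3LYP-D3/TZVP; the set assigned each saddle point to its reaction with a trained classifier and reports no path followed from any of them at a DFT level; bond orders and charges are ours, at B3LYP-D3(BJ)/def2-SVP on the data set's geometries.

I take the members in neighbouring pairs. On the isopropyl and vinyl members, the barrier in electronic energy at B3LYP-D3/TZVP in the gas phase (above the reactant as the data set optimised it on its own) for the isopropyl member, 67.0 kcal/mol, is higher than that for the vinyl member, 62.7 kcal/mol. For the two members with a double bond next to N9, the barrier in electronic energy at B3LYP-D3/TZVP in the gas phase (above the reactant as the data set optimised it on its own) for the carbamimidoyl member, 63.9 kcal/mol, is higher than that for the vinyl member, 62.7 kcal/mol. Going on to the plain methyl group, the barrier in electronic energy at B3LYP-D3/TZVP in the gas phase (above the reactant as the data set optimised it on its own) for the carbamimidoyl member, 63.9 kcal/mol, is lower than that for the methyl member, 66.5 kcal/mol. Between methyl and its fully branched relative, the barrier in electronic energy at B3LYP-D3/TZVP in the gas phase (above the reactant as the data set optimised it on its own) for the methyl member, 66.5 kcal/mol, and that for the tert-butyl member, 65.8 kcal/mol, are about the same. Over the whole set the calculation finds a range of 4.3 kcal/mol between the smallest and the largest value of the barrier in electronic energy at B3LYP-D3/TZVP in the gas phase (above the reactant as the data set optimised it on its own) in the series.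

How does the saddle point look in terms of the two changing bonds? Here the bond orders are of Wiberg's kind, in the IAO basis and the charges are IAO charges, at B3LYP-D3(BJ)/def2-SVP on the data set's geometries. In the isopropyl member, C8-O2 stands at 36% of its change in bond order at the transition state of the isopropyl member, and C8-N9 stands at 50% of its change in bond order. In the vinyl member, C8-O2 stands at 35% of its change in bond order at the transition state of the vinyl member, and C8-N9 stands at 52% of its change in bond order. On where the saddle point lies between the two sides, the transition state is central in all five members.

Where does the charge sit on the three reacting atoms? The isopropyl member has N9 with a charge of 0.20 e at the transition state of the isopropyl member, C8 with a charge of -0.15 e and O2 with a charge of -0.56 e. The vinyl member has N9 with a charge of 0.23 e at the transition state of the vinyl member, C8 with a charge of -0.14 e and O2 with a charge of -0.55 e.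

Next, the energy balance between the two sides of each member. The computed structures yield a reaction energy of -1.6 kcal/mol in electronic energy at B3LYP-D3/TZVP in the gas phase (between the molecules of the two sides, each as the data set optimised it on its own) for the isopropyl member. For the group with the carbon-carbon double bond there is a reaction energy of -5.0 kcal/mol in electronic energy at B3LYP-D3/TZVP in the gas phase (between the molecules of the two sides, each as the data set optimised it on its own) for the vinyl member. Its nitrogen-bearing counterpart comes with a reaction energy of -3.3 kcal/mol in electronic energy at B3LYP-D3/TZVP in the gas phase (between the molecules of the two sides, each as the data set optimised it on its own) for the carbamimidoyl member. The remaining two saturated groups bring a reaction energy of -2.7 kcal/mol in electronic energy at B3LYP-D3/TZVP in the gas phase (between the molecules of the two sides, each as the data set optimised it on its own) for the methyl member, and a reaction energy of -2.3 kcal/mol in electronic energy at B3LYP-D3/TZVP in the gas phase (between the molecules of the two sides, each as the data set optimised it on its own) for the tert-butyl member.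

Does the reaction energy go along with the barrier here?

Among the five members, in every pair that differs in both, the lower barrier in electronic energy at B3LYP-D3/TZVP in the gas phase goes with the lower reaction energy; in three further pairs the barrier differs though the reaction energy does not.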